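`CCC[C@H:2]([CH:7]=[CH2:4])[N+:3](C)(C)[O-:1]`

C4-O1 is the bond to be made and C2-N3 the bond to be broken in `CCC[C@H:2]([CH:7]=[CH2:4])[N+:3](C)(C)[O-:1]>>CCC/[CH:2]=[CH:7]\[CH2:4][O:1][N:3](C)C`. As drawn, from left to right, this step is a [2,3]-Meisenheimer rearrangement of an allylic amine oxide. The reactant is neutral overall with separated formal charges: N3 carries a formal positive charge and O1, bonded to N3 alone, a formal negative charge. Besides O1, N3 bears two methyl groups and C2. C2 is a stereocentre and carries one hydrogen, a propyl chain and the vinyl group, in which C7 is the inner carbon and C4 the terminal methylene end. The five atoms O1, N3, C2, C7 and C4 make an open chain in the reactant, with O1 and C4 at its ends. In the product, O1 bears C4 and N3, and neither atom carries a formal charge. C7-C2 rises to a double bond and C4-C7 drops to a single bond. That new double bond has the propyl chain on C2 and C4 on C7 on the same side as drawn, and C2 is no longer a stereocentre. The class here is one where one molecule passes through the saddle point; the barriers stand above the reactant at its lowest located minimum, and B3LYP-D3(BJ)/def2-SVP, gas phase, supplied energies, geometries and harmonic frequencies. At absolute zero the vibrations still hold energy, the zero-point energy; its change up to the saddle point corrects the electronic barrier. -1.2 kcal/mol: that is the correction of this step, whose barrier is 13.6 kcal/mol in electronic energy and 12.4 kcal/mol with zero-point energy. The corrections of 91 counted steps of the class have a median of -1.5 kcal/mol; four fifths lie from -1.9 kcal/mol to -0.9 kcal/mol; the step told here lies inside that range. With only the electronic barrier of a further step in hand: take off 1.5 kcal/mol, keep 0.6 kcal/mol as margin; at least four of five counted steps lay inside. Tried on this step: 13.6 kcal/mol with 1.5 kcal/mol taken off comes to 12.1 kcal/mol; the calculation gives 12.4 kcal/mol: 0.3 kcal/mol off, inside the margin. On the same geometries the more reliable ωB97M-V/def2-TZVP gives this step an electronic barrier of 24.8 kcal/mol.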